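Look at the groups in `CN(C)[c:12]1[c:7]([O:13][CH2:8][CH:2]=[CH2:9])[cH:4][cH:10][cH:3][cH:5]1>>CN(C)[C@@:12]1([CH2:9][CH:2]=[CH2:8])[C:7](=[O:13])[CH:4]=[CH:10][CH:3]=[CH:5]1`: the ring carbon C7 carries the ether oxygen O13, and its neighbour C12 carries the dimethylamino group and no hydrogen. On the other side of C7 stands C4, which has a hydrogen on it. O13 is tied to the allyl chain through C8, a methylene carbon. C2 is the middle carbon of that chain, and C9 is its terminal methylene end, joined to C2 by a double bond. Count along from C9 through C2, C8, O13 and C7 to C12 and you have a run of six atoms, with C9 and C12 at its two ends. That is the layout of a Claisen rearrangement of an allyl aryl ether, and the drawn product shows one bond made across that run and one bond cut inside it: C12-C9 forms and O13-C8 breaks.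

Follow the allyl chain across. It leaves the oxygen at C8 and arrives on the ring through C9, so the chain is attached by the opposite end in the product, and C8 is now the terminal methylene carbon. The new bond goes to C12 and to neither C4 nor any other ring carbon. C12 then has four neighbours, nitrogen, C9, C7 and C5, and still no hydrogen. C7 has become a ketone carbon with O13 doubly bonded to it. The six-membered ring is no longer a benzene ring: it is a ring ketone, and its two carbon-carbon double bonds stand at C4-C10 and C3-C5. At the saddle point the reacting atoms form a chair.

Energies are electronic, at B3LYP-D3(BJ)/def2-SVP; the barrier is counted from the minimum at the reactant end of the path; each number in a solvent rests on single points at the gas-phase geometries and is set against the gas phase; 0.5 kcal/mol or less counts as about the same. The step through that chair has a barrier of 32.0 kcal/mol in the gas phase. The nitrogen of the dimethylamino group takes part in none of the bond changes as drawn. Acetonitrile lowers the barrier by 1.6 kcal/mol in the conductor-like model and lowers it by 0.8 kcal/mol in SMD. Toluene lowers the barrier by 0.8 kcal/mol in the conductor-like model and lowers it by 0.3 kcal/mol in SMD: the second counts as about the same as in the gas phase. O13 stays on C7 in both drawn structures. Acetonitrile leaves the barrier 0.8 kcal/mol below where toluene leaves it, both in the conductor-like model. The charges are IAO charges. The labelled atoms are the ring carbons C12, C7, C4, C10, C3 and C5, the oxygen O13 and the allyl carbons C8, C2 and C9: C12-C9 forms, O13-C8 breaks, C7-O13, C8-C2, C4-C10 and C3-C5 each rise to a double bond, and C12-C7, C2-C9, C5-C12, C7-C4 and C10-C3 each drop to a single bond. The labelled atoms bear 0.33 e more charge, whatever its sign, at the transition state than at the reactant end of the path. Take 100 steps computed alike whose labelled atoms bear over 0.10 e more charge, signs aside, at the transition state: acetonitrile in the conductor-like model lowers the barrier in 64 of them, leaves it about the same in 20 and raises it in 16; this step is among the 64 with the lower barrier; in SMD acetonitrile lowers this step's barrier.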